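Start with what hangs on the reacting atoms. The two partners are `CC[C:4]#[N+:6][CH2-:3]` and `CC(=O)O[CH:5]=[CH2:1]`. In the first, C4 carries the ethyl group and is triple-bonded to N6, which bears the formal positive charge. On the other side of N6 sits C3, a bare methylene end with the formal negative charge. In the second partner, C5 carries the oxygen of the ester group and C1 is a bare methylene, with a double bond between them. So each partner brings one carbon with a group on it and one carbon without.

Two bonds have to form, and the partners can meet in two ways. Both ways give a five-membered ring with one nitrogen in it. The first path, substituted carbon at unsubstituted carbon, runs `CC[C:4]#[N+:6][CH2-:3].CC(=O)O[CH:5]=[CH2:1]>>CC[C:4]1=[N:6][CH2:3][C@@H:5](OC(C)=O)[CH2:1]1`. Here C4-C1 forms and C3-C5 forms, and the product is `CCC1=NC[C@@H](OC(C)=O)C1`. The second path, substituted carbon at substituted carbon, runs `CC[C:4]#[N+:6][CH2-:3].CC(=O)O[CH:5]=[CH2:1]>>CC[C:4]1=[N:6][CH2:3][CH2:1][C@H:5]1OC(C)=O`. Here C4-C5 forms and C3-C1 forms, and the product is `CC[C:4]1=[N:6][CH2:3][CH2:1][C@H:5]1OC(C)=O`. The two carbons with groups on them end up bonded to each other in that product. On both paths C1-C5 drops to a single bond and C4-N6 drops to a double bond.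

The forecaster reasoned that C3 would be the nucleophilic end of the first partner and C4 its electrophilic end, which is probably mistaken, as the nucleophilic end of such a nitrile ylide is usually the nitrile carbon, here C4. It reasoned that the ester oxygen would push electron density toward C1 and that C5 would be the carbon best able to accept it. The forecaster expected that C3 should reach for C5 and that C4 should close onto C1. It also argued that a bond between C4 and C5 would join the two carbons carrying groups and would be the poorer match. The forecaster expected that the substituted carbon at unsubstituted carbon path would have the lower barrier. The forecaster judged that these two effects would combine into a clear gap between the two barriers.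

The setting, unless another is named: electronic energy, ωB97M-V/def2-TZVP//B3LYP-D3(BJ)/def2-SVP, the gas phase, with a barrier measured from the separated molecules. On the order of the two barriers, the blind forecast that the substituted carbon at unsubstituted carbon path would have the lower barrier does not hold: the barrier in electronic energy above the separated molecules at ωB97M-V/def2-TZVP//B3LYP-D3(BJ)/def2-SVP in the gas phase on the substituted carbon at unsubstituted carbon path, 5.9 kcal/mol, is higher than that on the substituted carbon at substituted carbon path, 4.7 kcal/mol. The blind forecast of 2.5 kcal/mol for the gap by which the substituted carbon at unsubstituted carbon path would lie below the other, both barriers taken in electronic energy above the separated molecules at ωB97M-V/def2-TZVP//B3LYP-D3(BJ)/def2-SVP in the gas phase, came out 3.7 kcal/mol too large.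

For the pair as computed, the substituted carbon at substituted carbon path is favoured over the substituted carbon at unsubstituted carbon path, of the paths computed. Counted path against path, the barrier in electronic energy above the separated molecules at ωB97M-V/def2-TZVP//B3LYP-D3(BJ)/def2-SVP in the gas phase of the substituted carbon at unsubstituted carbon path lies 1.2 kcal/mol above that of the substituted carbon at substituted carbon path.

What do the two transition states look like? The charges are IAO charges and the bond orders are of Wiberg's kind, in the IAO basis, at B3LYP-D3(BJ)/def2-SVP. The transition state is early in both paths. As for the two new bonds on the first path, C4-C1 and C3-C5 are about equally far along at the transition state of the substituted carbon at unsubstituted carbon path. Turning to the second path, at the transition state of the substituted carbon at substituted carbon path, C3-C1 and C4-C5 are about equally far along.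

Now take the two carbons of the vinyl unit, where the paths differ in who meets whom. C1 meets C4 on the first path and C3 on the second, and C5 meets the other end in each case. Those two atoms carry -0.33 e on C1 at the transition state of the substituted carbon at unsubstituted carbon path and 0.00 e on C5. The rival path has -0.35 e on C1 at the transition state of the substituted carbon at substituted carbon path and 0.02 e on C5. Set side by side, the two paths are about the same in the mean share of their change in bond order that the two forming bonds have made, the charge on C4, the charge on C3 and the synchronicity, all at the transition state.

Now the two products. The reaction energy in electronic energy between the separate, relaxed molecules of the two sides at ωB97M-V/def2-TZVP//B3LYP-D3(BJ)/def2-SVP in the gas phase on the substituted carbon at unsubstituted carbon path, -80.3 kcal/mol, is lower than that on the substituted carbon at substituted carbon path, -78.5 kcal/mol.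

Last comes the barrier pair from the method behind the geometries: the barrier in electronic energy above the separated molecules at B3LYP-D3(BJ)/def2-SVP in the gas phase on the substituted carbon at substituted carbon path, 1.7 kcal/mol, is lower than that on the substituted carbon at unsubstituted carbon path, 3.1 kcal/mol.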